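`C/[CH:6]=[C:5](/C)N.[H]/N=[N:1]\[NH2:9]`

On seeing the structures, the forecaster thought of a four-centre exchange, and it reasoned that such an exchange should be costly whatever the substituents. The forecaster argued that the pairing of atoms would set like ends against each other, and it reasoned that the polarity of the two molecules should therefore give the ring no help. The forecaster assumed that the two methyl groups would add to the cost. A high barrier was therefore expected. As to the look of the saddle point, the forecaster pictured a symmetric ring that would have every bond partly made or partly broken, and it judged that the transition state should be central. Both new bonds to nitrogen were expected to be long still, and the one to N1 was expected to be the shorter of the two.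

What has to be known before any of this can be tested? To begin with, who is who: partner A is `C/[CH:6]=[C:5](/C)N`, which bears C5 and C6, and partner B is `[H]/N=[N:1]\[NH2:9]`, which bears N1 and N9. As drawn, C5-N1 forms, C6-N9 forms, and N9-N1 breaks. The reacting atoms form a ring of four atoms at the transition state.

Where do the atoms stand at the saddle point? The optimised structure has C5-N1 measuring 2.05 Å at the transition state. On that distance, the forecast of 1.95 Å for C5-N1 was 0.10 Å too short, which counts as a hit. And the other new bond? The same structure shows C6-N9 measuring 1.79 Å. The forecast of 2.05 Å for C6-N9 was 0.26 Å too long. The guess that the new bond to N1 would be the shorter of the two did not hold. The bond that has to go is the next thing to ask about. In the calculation it appears with N9-N1 measuring 1.35 Å at the reactant end of the path and then N9-N1 measuring 1.52 Å at the transition state.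

Lengths alone leave open how far each bond has come, and for that a scale is needed: by bond order is meant the Wiberg bond order in the IAO basis, by charge the IAO charge, at B3LYP-D3(BJ)/def2-SVP. On this scale, C5-N1 has covered 45% of the way to its product bond order at the transition state, and C6-N9 has covered 57% of the way to its product bond order. For the nitrogen-nitrogen bond, N9-N1 has covered 24% of the way to its product bond order. Is there one figure for the whole ring? There is: on average the three forming and breaking bonds stand at 42% of their change in bond order. Concerning the place of the saddle point along the way, the blind forecast that the transition state would be central holds: the saddle point is central.

How high does all this lie? An energy needs its convention named: the level is ωB97M-V/def2-TZVP//B3LYP-D3(BJ)/def2-SVP in the gas phase and the energies are given in electronic energy, unless something else is named; a barrier is counted from the separated molecules. What does each molecule pay to reach its shape in the ring? The analysis finds that the electronic distortion energy of partner B at B3LYP-D3(BJ)/def2-SVP in the gas phase, 21.5 kcal/mol, is smaller than that of partner A, 24.6 kcal/mol. Between the two there is an electronic interaction energy of 12.2 kcal/mol between the two distorted partners at the transition state at B3LYP-D3(BJ)/def2-SVP in the gas phase. Does the height depend on the functional chosen? A check with a second functional yields a 64.3 kcal/mol barrier in electronic energy above the separated molecules at M06-2X/def2-TZVP//B3LYP-D3(BJ)/def2-SVP in the gas phase. The value to be judged is a 64.2 kcal/mol barrier in electronic energy above the separated molecules at ωB97M-V/def2-TZVP//B3LYP-D3(BJ)/def2-SVP in the gas phase. On the height, the blind forecast of 45.0 kcal/mol for the barrier in electronic energy above the separated molecules at ωB97M-V/def2-TZVP//B3LYP-D3(BJ)/def2-SVP in the gas phase was 19.2 kcal/mol too low.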